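Which groups sit on the reacting atoms? In the diene `CS/[CH:6]=[CH:4]/[CH:1]=[CH2:2]` the methylthio group stands on C6, one end of the four-carbon chain C6, C4, C1, C2, and C2 is a plain methylene end. In the dienophile `C=CC(=O)[CH:9]=[CH2:5]` the reacting vinyl group is C9 and C5. C9 is joined to the carbonyl carbon, which carries a second vinyl group that takes no part.

What must happen to reach `C=CC(=O)[C@@H:9]1[C@H:6](SC)[CH:4]=[CH:1][CH2:2][CH2:5]1`? C2-C5 forms and C6-C9 forms. C2-C1, C4-C6 and C5-C9 each drop to a single bond, while C1-C4 rises to a double bond. The product is a cyclohexene with the methylthio group and the enone group on neighbouring ring carbons. At the transition state the reacting atoms form a ring of six atoms, in the endo shape, with the carbonyl group s-cis to the reacting C5-C9 double bond.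

How high would one put the barrier from the drawings alone? The forecaster reasoned that the sulfur lone pair pushes up the diene's occupied frontier orbital and that the carbonyl group pulls down the dienophile's empty one. It thought that the two partners suit each other well, and it expected a climb somewhat under that of a plain diene with a simple enone. For the reaction energy the forecaster argued that two pi bonds become two sigma bonds in an easy ring. It expected a large release, trimmed a little by the lost conjugation between sulfur and diene.

Under which convention are the energies quoted? Throughout, barriers are counted from the separated molecules; unless something else is named they are given in electronic energy, in the gas phase, at ωB97M-V/def2-TZVP//B3LYP-D3(BJ)/def2-SVP. Under that convention the saddle point stands at a barrier of 10.8 kcal/mol in electronic energy above the separated molecules at ωB97M-V/def2-TZVP//B3LYP-D3(BJ)/def2-SVP in the gas phase. On the climb, the blind forecast of 14.0 kcal/mol for the barrier in electronic energy above the separated molecules at ωB97M-V/def2-TZVP//B3LYP-D3(BJ)/def2-SVP in the gas phase lies 3.2 kcal/mol over the calculated value. The product side lies at a reaction energy of -45.2 kcal/mol in electronic energy between the separate, relaxed molecules of the two sides at ωB97M-V/def2-TZVP//B3LYP-D3(BJ)/def2-SVP in the gas phase. The blind forecast of -32.0 kcal/mol for the reaction energy in electronic energy between the separate, relaxed molecules of the two sides at ωB97M-V/def2-TZVP//B3LYP-D3(BJ)/def2-SVP in the gas phase lies 13.2 kcal/mol over the calculated value.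

From where else can the count start? The two partners form a complex on the way in, and from this zero the calculation finds a barrier of 15.5 kcal/mol in electronic energy above the complex of the two partners at ωB97M-V/def2-TZVP//B3LYP-D3(BJ)/def2-SVP in the gas phase. At the geometry's own level, counted from the complex of the two partners the barrier in electronic energy at B3LYP-D3(BJ)/def2-SVP in the gas phase is 7.2 kcal/mol higher than counted from the separated molecules. The depth of the complex is no sharp number here: in a double-zeta basis close partners borrow each other's basis functions, and that lowers both the complex and the transition state by a few kcal/mol against the separated molecules.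

What do other levels make of the same geometries? Side by side, the barrier in electronic energy above the separated molecules in the gas phase, always with the saddle point and the minima on both sides as optimised at B3LYP-D3(BJ)/def2-SVP, comes to 2.6 kcal/mol at B3LYP-D3(BJ)/def2-SVP, 9.2 kcal/mol at M06-2X/def2-TZVP, 1.0 kcal/mol at PBE0-D3(BJ)/def2-SVP and 10.8 kcal/mol at ωB97M-V/def2-TZVP. As shifts, set against B3LYP-D3(BJ)/def2-SVP, M06-2X/def2-TZVP//B3LYP-D3(BJ)/def2-SVP raises the barrier, counted from the separated molecules, by 6.5 kcal/mol, both in electronic energy in the gas phase. In the other direction, set against B3LYP-D3(BJ)/def2-SVP, PBE0-D3(BJ)/def2-SVP//B3LYP-D3(BJ)/def2-SVP lowers the barrier, counted from the separated molecules, by 1.6 kcal/mol, both in electronic energy in the gas phase.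

What does a surrounding medium do? For acetonitrile, going from the gas phase to the SMD (solvation model based on density) continuum model of acetonitrile at B3LYP-D3(BJ)/def2-SVP, in electronic energy, moves the barrier, counted from the separated molecules, by 0.2 kcal/mol, which counts as about the same. For toluene, going from the gas phase to the SMD (solvation model based on density) continuum model of toluene at B3LYP-D3(BJ)/def2-SVP, in electronic energy, moves the barrier, counted from the separated molecules, by 0.5 kcal/mol, which counts as about the same.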